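Trifluoromethyl member: `CC(=O)[C@@H:6]([O:5][C:1](C)=[O:4])[CH2:2]C(F)(F)F>>C[C:1]([OH:4])=[O:5].CC(=O)/[CH:6]=[CH:2]/C(F)(F)F`

Phenyl member: `CC(=O)[C@@H:6]([O:5][C:1](C)=[O:4])[CH2:2]c1ccccc1>>C[C:1]([OH:4])=[O:5].CC(=O)/[CH:6]=[CH:2]/c1ccccc1`

Taken from left to right as drawn, each of the two reactions is an ester pyrolysis (syn elimination of an acid from a carboxylic or carbonic ester).

One swap separates the two drawings: the trifluoromethyl member has a trifluoromethyl group on C2, and the phenyl member has a phenyl group there. On the left-hand side, each member is a single molecule, an ester of a ketone. C6 bears the ester oxygen O5 and an acetyl group, O5 is bonded to the ester carbon C1, and C1 carries the carbonyl oxygen O4. C2 is a carbon bonded to C6, and it holds H2 and the varied group. On the right-hand side, each member has two molecules. Acetic acid appears in both members, and the second molecule is an unsaturated ketone that still carries the varied group.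

For both members, the right-hand side has the new bond H2-O4, while H2-C2 and C6-O5 are gone. C2-C6 rises to a double bond, drawn trans. O5-C1 also rises to a double bond, and C1-O4 drops to a single bond. C6 is a stereocentre on the left-hand side and is none on the right-hand side.

The varied group sits directly on C2 on both sides, and C2 is an atom whose bonds change. On the left-hand side, that atom is the carbon holding H2. On the right-hand side, it is one end of the new double bond.

Neither the kind of energy nor the medium changes: each number is an electronic reaction energy in the gas phase; either member's reaction energy is a difference between the separate, relaxed molecules of the two sides: right-hand side less left-hand side; the same structures, those optimised at B3LYP-D3(BJ)/def2-SVP, are used at both levels; lower means more negative or less positive, and a lower member is named only where the two differ by more than 1.0 kcal/mol.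

At M06-2X/def2-TZVP the reaction energy of the trifluoromethyl member is 20.0 kcal/mol and that of the phenyl member 13.5 kcal/mol: the phenyl member is lower in reaction energy by 6.5 kcal/mol.

The trifluoromethyl member's reaction energy at ωB97M-V/def2-TZVP amounts to 19.8 kcal/mol, the phenyl member's to 14.3 kcal/mol, so that the phenyl member lies 5.5 kcal/mol lower.

Run the phenyl member's reaction forwards and the trifluoromethyl member's backwards, on paper: the energy of that exchange is the phenyl member's reaction energy less the trifluoromethyl member's.

The shifts from M06-2X/def2-TZVP to ωB97M-V/def2-TZVP are -0.2 kcal/mol (the trifluoromethyl member) and +0.8 kcal/mol (the phenyl member); the difference between the two changes by 1.0 kcal/mol, from -6.5 kcal/mol to -5.5 kcal/mol.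

In this class, where 202 pairs of 216 reactions are counted, the median sizes are 0.3 kcal/mol for the shift of a reaction energy and 0.3 kcal/mol for the change of a difference; in eight pairs out of ten the change stays at 0.8 kcal/mol or less; 122 pairs can be ranked at M06-2X/def2-TZVP, and at ωB97M-V/def2-TZVP the ranking is unchanged in 110, reversed in none and lost, as too close, in 12; this pair was itself counted for the class.

In the case of one more pair from this class, the difference at ωB97M-V/def2-TZVP can be put equal to the one at M06-2X/def2-TZVP, a rule that is off by 0.8 kcal/mol or less eight times out of ten; the ranking is kept in 110 of 122 ranked pairs; for a single reaction energy the median shift, 0.3 kcal/mol, is not above the 0.3 kcal/mol by which a difference changes; the counts compare one setting with the other and give no verdict on either level.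

The rule, applied to this pair, misses by 1.0 kcal/mol, outside the 0.8 kcal/mol allowed; at M06-2X/def2-TZVP as at ωB97M-V/def2-TZVP, the lower reaction energy belongs to the phenyl member.

How often such an estimate holds was counted on some computed cases of the class; for further cases it may hold less often.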